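In `COC(=O)[C:4](C)=[N+:3]=[N-:1].C[C:7](C1CC1)=[S:2]>>COC(=O)[C@:4]1(C)[N:3]=[N:1][C@:7](C)(C2CC2)[S:2]1`, C4 carries an ester group and a methyl group and is joined by a double bond to N3, which bears a positive formal charge and is bonded to N1, with a negative formal charge. On the other partner, C7 carries a methyl group and a cyclopropyl group and is joined by a double bond to S2.

The step drawn here, read from left to right, is a 1,3-dipolar cycloaddition of a diazo compound to a thiocarbonyl group.

Two bonds form, C4-S2 and N1-C7. In the product, C4, N3, N1, C7 and S2 make up a ring of five atoms. C4-N3 drops to a single bond, and S2-C7 drops to a single bond. The saddle point of this step was located at B3LYP-D3(BJ)/def2-SVP, as were the minima on both sides. At the saddle point the reacting atoms form a ring of five atoms, and the carbonyl group on C4 is s-trans. Every other level here is a single point on those geometries. How high is the barrier at each level? What energy separates the two sides of the step? By how much does each single-point barrier differ from the barrier at the geometry's own level?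

The setting, unless another is named: electronic energy, B3LYP-D3(BJ)/def2-SVP, the gas phase, with a barrier measured from the separated molecules. For the saddle point of this cycloaddition, the calculation finds a barrier of 4.2 kcal/mol at B3LYP-D3(BJ)/def2-SVP in the gas phase, in electronic energy, above the separated molecules. The first single point yields a barrier of 8.4 kcal/mol at B3LYP-D3(BJ)/def2-TZVP//B3LYP-D3(BJ)/def2-SVP in the gas phase, in electronic energy, above the separated molecules. The second single point stands at a barrier of 7.0 kcal/mol at PBE0-D3(BJ)/def2-TZVP//B3LYP-D3(BJ)/def2-SVP in the gas phase, in electronic energy, above the separated molecules.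

Now the two ends of the step, the separate reactants and the ring product. The geometry's own level puts the difference at a reaction energy of -20.7 kcal/mol at B3LYP-D3(BJ)/def2-SVP in the gas phase, in electronic energy, between the separate, relaxed molecules of the two sides. The first single point yields a reaction energy of -15.9 kcal/mol at B3LYP-D3(BJ)/def2-TZVP//B3LYP-D3(BJ)/def2-SVP in the gas phase, in electronic energy, between the separate, relaxed molecules of the two sides. The second single point yields a reaction energy of -24.2 kcal/mol at PBE0-D3(BJ)/def2-TZVP//B3LYP-D3(BJ)/def2-SVP in the gas phase, in electronic energy, between the separate, relaxed molecules of the two sides.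

The last question returns to the saddle point, with the levels in the same order. Going from B3LYP-D3(BJ)/def2-SVP to B3LYP-D3(BJ)/def2-TZVP//B3LYP-D3(BJ)/def2-SVP, in electronic energy in the gas phase, raises the barrier, counted from the separated molecules, by 4.2 kcal/mol. Next, going from B3LYP-D3(BJ)/def2-SVP to PBE0-D3(BJ)/def2-TZVP//B3LYP-D3(BJ)/def2-SVP, in electronic energy in the gas phase, raises the barrier, counted from the separated molecules, by 2.8 kcal/mol.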